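`C[C@H:8]1[CH:1]=[C:2](c2c(F)c(F)c(F)c(F)c2F)[O:9]1>>C/[CH:8]=[CH:1]/[C:2](c1c(F)c(F)c(F)c(F)c1F)=[O:9]`

`CN(C)C(=O)[C:2]1=[CH:1][C@@H:8](C)[O:9]1>>CN(C)C(=O)[C:2](/[CH:1]=[CH:8]/C)=[O:9]`

Each of the two reactions drawn here, read from left to right, is a four-electron ring opening of a 2H-oxete.

Apart from the hand drawn at C8, the single change between the two structures is the group on C2: a pentafluorophenyl ring, bound through one ring carbon, in the pentafluorophenyl member, and a dimethylcarbamoyl group, bound through its carbonyl carbon, in the dimethylcarbamoyl member. The hand is arbitrary, since both enantiomers of a given reactant open with the same barrier. Each reactant contains one four-membered ring of three carbons and one oxygen. Around that ring the atoms run C2, C1, C8, O9 and back to C2, with a double bond drawn between C2 and C1. C1 carries one hydrogen; C8 carries one hydrogen and a methyl group and is the stereocentre of the reactant. In both members O9-C8 breaks and the ring opens; no bond forms between atoms that were unbonded. In the same step, O9-C2 rises to a double bond, C1-C8 rises to a double bond, and C2-C1 drops to a single bond. The varied group stands on C2, an atom that keeps its three neighbours and is bonded to O9, one end of the breaking bond. The product of the pentafluorophenyl member is a ketone with C2 as its carbonyl carbon, bonded to the fluorinated ring and to the open chain. The product of the dimethylcarbamoyl member is a ketone with C2 as its carbonyl carbon, bonded to the amide carbonyl carbon and to the open chain. In both products the chain runs from C2 through C1 and C8 to the methyl group, with the methyl group and C2 drawn trans across the double bond.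

The barriers are given in electronic energy, all of them at B3LYP-D3(BJ)/def2-SVP; no structure is optimised anew in the solvent model: the geometries are the gas-phase ones; both members' barriers are counted from the reactant at its lowest located minimum; two barriers that lie 1.0 kcal/mol or less apart count as too close to call. In the gas phase one finds a barrier of 23.5 kcal/mol for the pentafluorophenyl member and of 22.4 kcal/mol for the dimethylcarbamoyl member: the dimethylcarbamoyl member has the lower barrier, by 1.1 kcal/mol. The pentafluorophenyl member's barrier stands at 22.6 kcal/mol and the dimethylcarbamoyl member's at 21.6 kcal/mol in a conductor-like polarizable continuum model of toluene; the gap, 1.0 kcal/mol, is too close to call. Set against the gas phase, the conductor-like model of toluene moves the pentafluorophenyl member's barrier by -0.9 kcal/mol and the dimethylcarbamoyl member's by -0.8 kcal/mol; the gap between the two, counted as the dimethylcarbamoyl member's barrier less the pentafluorophenyl member's, changes from -1.1 kcal/mol to -1.0 kcal/mol, by 0.1 kcal/mol. With 368 pairs of 264 reactions of this class counted, the same change of medium moves a barrier by 1.0 kcal/mol in the median and a pair's gap by 0.2 kcal/mol, sizes without sign; eight of ten gaps move by 0.5 kcal/mol or less; where the gap is called in the gas phase, in 296 pairs, the order holds in the conductor-like model of toluene in 289, turns in none and is too close to call in 7; this pair is one of those counted. For a further pair of this class, carry the gap over from the gas phase to the conductor-like model of toluene unchanged and allow 0.5 kcal/mol, which covers eight cases of ten; a single barrier is another matter: its median move, 1.0 kcal/mol, is at least twice the gap's, 0.2 kcal/mol; these numbers leave aside how near the continuum model comes to the truth. This pair's own move of the gap, 0.1 kcal/mol, lies within the 0.5 kcal/mol that covers eight cases of ten; the order of the two is called in the gas phase and too close to call in the conductor-like model of toluene.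

How often such an estimate holds was counted on some computed cases of the class; for further cases it may hold less often.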